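At the reactant end of the path, before any bond has started to change, there are two molecules: the azine `C[c:11]1[n:8][cH:5][cH:7][n:9][n:1]1` and the alkene `CC(=O)O[CH:4]=[CH2:6]`. Over the whole step the drawing reads `C[c:11]1[n:8][cH:5][cH:7][n:9][n:1]1.CC(=O)O[CH:4]=[CH2:6]>>CC(=O)O[C@@H:4]1[C@:11]2(C)[N:8]=[CH:5][C@@H:7]([N:9]=[N:1]2)[CH2:6]1`.

As drawn, from left to right, this step is a Diels-Alder reaction of an azine with an alkene.

What does the azine bring? Its ring has six atoms, in the order C11, N8, C5, C7, N9, N1, and so three nitrogens and three carbons. C11 carries a methyl group and stands between N8 and N1. C5 carries one hydrogen and stands between N8 and C7. C7 carries one hydrogen and stands between C5 and N9. N1 and N9 are bonded to each other.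

What does the alkene bring? Its double bond joins C4 and C6. C4 carries one hydrogen and an acetoxy group, attached through the ester oxygen. C6 is a methylene end with two hydrogens and no other group.

Which bonds form? There are two: C11-C4 forms, and C7-C6 forms. In the ring of six, C11 and C7 are separated by two atoms on each way round: N8 and C5 on one, N1 and N9 on the other. The two ends of the alkene therefore bridge the ring from one of these carbons to the other. The methyl-bearing C11 is joined to the acetoxy-bearing C4, and C7, with its hydrogen, is joined to the methylene end C6.

Which bonds break? None breaks as drawn, and the other changes are changes of order. C4-C6 drops to a single bond. C11-N8, C11-N1, C5-C7 and N9-C7 each drop to a single bond. N8-C5 rises to a double bond. N1-N9 rises to a double bond.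

What stands at the product end? The product is `CC(=O)O[C@@H:4]1[C@:11]2(C)[N:8]=[CH:5][C@@H:7]([N:9]=[N:1]2)[CH2:6]1`. C11 and C7 are now bridgeheads, linked by three bridges of two atoms each: N8 and C5, N1 and N9, C4 and C6. Three six-membered rings share these two atoms. C11 bears the methyl group, N8, N1 and C4. Next to it, C4 bears the acetoxy group. C7 bears its hydrogen, C5, N9 and C6.

How far a bond has come means the share that it has made of its change in Wiberg bond order between the path's two ends; energies are electronic, at B3LYP-D3(BJ)/def2-SVP, in the gas phase, counted from the complex of the two partners. 26.3 kcal/mol up to the saddle point, -2.9 kcal/mol from end to end of the path. At the saddle point C11-C4 measures 2.20 Å (bond order 0.36) and C7-C6 measures 2.00 Å (bond order 0.49).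

45%: so far, on the mean, the two forming bonds have come at the saddle point; over 210 steps of the class, computed alike, the median is 42%, and the middle eight tenths run from 39% to 44%: this step lies at the upper edge of that span, within a point of its end. Of these steps the half with a reaction energy of -7.0 kcal/mol or under has its saddle points at a median of 41%, the other half at 43%: in this class the bonds have come less far at the saddle points of the more downhill steps; this step is of the less downhill half. Beside two other classes computed alike, from the most downhill on, each with its median reaction energy and the median of how far the bonds have come at its saddle points: 123 steps of the kind a 1,3-dipolar cycloaddition of an azomethine ylide to an alkyne: -67.2 kcal/mol, 21%; 43 steps of the kind a 4 pi electrocyclic ring closure of a pentadienyl cation: -19.5 kcal/mol, 29%; this step's own class, 210 steps: -7.0 kcal/mol, 42%. Eight of ten or more of the steps of this step's class keep within 3 points of its median; allow for as much on a next step of the class; less far the more downhill that next step is. With the geometries unchanged, a better level, ωB97M-V/def2-TZVP, gives this step a reaction energy of -9.4 kcal/mol. At ωB97M-V/def2-TZVP the median reaction energy for this step's class would be about -13 kcal/mol in place of -7.0 kcal/mol.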